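In `COC(=O)c1ccc([C:5]#[CH:3])cc1.C1CO[BH:4]O1>>COC(=O)c1ccc([C:5](=[CH2:3])[B:4]2OCCO2)cc1`, the reacting carbons are the two ends of a terminal alkyne: C5 is attached directly to a benzene ring, and C3 carries a single hydrogen. The step drawn here, read from left to right, is a hydroboration of an alkyne by a free monomeric borane, boron and hydrogen adding to one side over four centres.

The ring of the alkyne `[CH:3]#[C:5]c1ccc(C(=O)OC)cc1` bears a methyl ester group para to the alkyne; the carbonyl carbon of that ester is bonded directly to a ring carbon, and the methyl group sits on the ester's singly bonded oxygen. The borane `[BH:4]1OCCO1` is a five-membered ring of one boron, two oxygens and two methylene carbons, in which each oxygen is bonded to boron and to one methylene carbon, and the two methylene carbons are bonded to each other. B4 carries three substituents: H4 and the two ring oxygens. The right-hand side is one molecule, the alkene `[CH2:3]=[C:5]([B:4]1OCCO1)c1ccc(C(=O)OC)cc1`, which holds all the atoms of both reactants. Two bonds are new on the product side, C5-B4 and C3-H4. B4-H4 breaks, and H4 passes from B4 to C3. C5-C3, drawn as a triple bond in the alkyne, is drawn as a double bond in the product. In the product, C5 bears the benzene ring and B4, and C3 is a terminal methylene carbon whose two hydrogens are H4 and the hydrogen it carried in the alkyne. B4 is now bonded to C5 and to the two ring oxygens.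

The comparison is of electronic energies in the gas phase; the geometries come from B3LYP-D3(BJ)/def2-SVP and stay the same at both levels; each reaction energy is taken between the separate, relaxed molecules of the two sides. This step's reaction energy is -46.1 kcal/mol at M06-2X/def2-TZVP and -48.2 kcal/mol at ωB97M-V/def2-TZVP; that is a shift of -2.1 kcal/mol. Over 155 counted steps of this class, the shift has its median at -1.9 kcal/mol; -2.3 kcal/mol to -1.5 kcal/mol holds eight of ten; this step, one of those counted, lies inside that span. On a further step of the class, the estimate of the reaction energy at ωB97M-V/def2-TZVP is the value at M06-2X/def2-TZVP less 1.9 kcal/mol; 0.4 kcal/mol is the margin, as far as that span reaches from the median; what the margin covers is the shift's spread among the counted steps, not the error of either level. For this step the rule yields -46.1 kcal/mol less 1.9 kcal/mol, that is -48.0 kcal/mol; the calculation at ωB97M-V/def2-TZVP has -48.2 kcal/mol, 0.2 kcal/mol away, inside the margin; the rule aside, 2.1 kcal/mol separates the value at M06-2X/def2-TZVP from the value at ωB97M-V/def2-TZVP.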